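Which number do I quote as "the barrier" of this step?

Begin with the drawing: `CC(C)C[N:4](C)C.C[CH2:7][Br:1]>>CC(C)C[N+:4](C)(C)[CH2:7]C.[Br-:1]`. N4 carries two methyl groups and an isobutyl group. C7 is a methylene carbon bearing a methyl group and Br1. The bond N4-C7 forms and C7-Br1 breaks, giving a cation with its positive charge on N4, beside a bromide anion.

As drawn, from left to right, this step is a Menshutkin reaction (an amine with an alkyl halide).

Now your question splits into smaller ones. Which kind of energy do we mean? From which point do we count? Energies are given in electronic energy at ωB97M-V/def2-TZVP//B3LYP-D3(BJ)/ma-def2-SVP (with p functions on hydrogen) in a conductor-like polarizable continuum model of acetonitrile, unless something else is named, and a barrier is counted from the separated molecules; the geometries were optimised in that medium too. On that convention, the step has a barrier in electronic energy above the separated molecules at ωB97M-V/def2-TZVP//B3LYP-D3(BJ)/ma-def2-SVP (with p functions on hydrogen) in a conductor-like polarizable continuum model of acetonitrile that comes to 13.8 kcal/mol.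

Let us go through the kinds of energy one at a time, beginning from that bare electronic energy. With zero-point energy, the calculation places a barrier in electronic energy with zero-point energy above the separated molecules at ωB97M-V/def2-TZVP//B3LYP-D3(BJ)/ma-def2-SVP (with p functions on hydrogen) in a conductor-like polarizable continuum model of acetonitrile that comes to 15.0 kcal/mol.

The enthalpy of activation is the heat taken up at constant pressure in going from the starting molecules to the transition state. For this step, the enthalpy term appears as a barrier in enthalpy above the separated molecules at ωB97M-V/def2-TZVP//B3LYP-D3(BJ)/ma-def2-SVP (with p functions on hydrogen) in a conductor-like polarizable continuum model of acetonitrile that comes to 15.1 kcal/mol.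

Free energy comes next, and the harmonic treatment yields a barrier in free energy (harmonic, 1 atm) above the separated molecules at ωB97M-V/def2-TZVP//B3LYP-D3(BJ)/ma-def2-SVP (with p functions on hydrogen) in a conductor-like polarizable continuum model of acetonitrile that comes to 26.4 kcal/mol. Treating the low modes after Grimme, the step shows a barrier in free energy (low modes after Grimme, 1 atm) above the separated molecules at ωB97M-V/def2-TZVP//B3LYP-D3(BJ)/ma-def2-SVP (with p functions on hydrogen) in a conductor-like polarizable continuum model of acetonitrile that comes to 27.3 kcal/mol. The standard state is the remaining choice, and here we reach a barrier in free energy (low modes after Grimme, 1 M) above the separated molecules at ωB97M-V/def2-TZVP//B3LYP-D3(BJ)/ma-def2-SVP (with p functions on hydrogen) in a conductor-like polarizable continuum model of acetonitrile that comes to 25.4 kcal/mol. Its harmonic counterpart is a barrier in free energy (harmonic, 1 M) above the separated molecules at ωB97M-V/def2-TZVP//B3LYP-D3(BJ)/ma-def2-SVP (with p functions on hydrogen) in a conductor-like polarizable continuum model of acetonitrile that comes to 24.5 kcal/mol.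

Every count so far began at the separated molecules. The two partners also form a complex at the reactant end of the path, and that gives a second starting point. How high is the saddle point from there? The calculation has a barrier in electronic energy above the complex of the two partners at ωB97M-V/def2-TZVP//B3LYP-D3(BJ)/ma-def2-SVP (with p functions on hydrogen) in a conductor-like polarizable continuum model of acetonitrile that comes to 13.0 kcal/mol. In free energy, the same start gives a barrier in free energy (low modes after Grimme, 1 M) above the complex of the two partners at ωB97M-V/def2-TZVP//B3LYP-D3(BJ)/ma-def2-SVP (with p functions on hydrogen) in a conductor-like polarizable continuum model of acetonitrile that comes to 15.2 kcal/mol.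

How far apart do the two starting points lie for the geometry calculation itself? The barrier in electronic energy at B3LYP-D3(BJ)/ma-def2-SVP (with p functions on hydrogen) in a conductor-like polarizable continuum model of acetonitrile counted from the complex of the two partners and that counted from the separated molecules lie 0.9 kcal/mol apart, which counts as about the same. The depth of the complex is no sharp number here: in a double-zeta basis close partners borrow each other's basis functions, and that lowers both the complex and the transition state by a few kcal/mol against the separated molecules.

Where does the step lead? The path has a reaction energy in electronic energy between the minima at the two ends of the path at B3LYP-D3(BJ)/ma-def2-SVP (with p functions on hydrogen) in a conductor-like polarizable continuum model of acetonitrile that comes to -29.7 kcal/mol. It also has a reaction energy in electronic energy between the minima at the two ends of the path at ωB97M-V/def2-TZVP//B3LYP-D3(BJ)/ma-def2-SVP (with p functions on hydrogen) in a conductor-like polarizable continuum model of acetonitrile that comes to -29.2 kcal/mol.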